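Three nitrogens in a row make up the azide `C[N:5]=[N+:1]=[N-:4]`: N5 carries the methyl group, N1 stands in the middle, and N4 at the far end bears no substituent. The partner `C1CC[C:3](C2CC2)=[CH:2]C1` is a six-membered ring with one double bond, between C3 and C2. C3 carries the cyclopropyl group and a ring methylene, and C2 carries a single hydrogen and a ring methylene. Each end of the azide can meet each alkene carbon, so the same starting structures offer a fork with two orientations. One path, named cyclopropyl-bearing carbon at substituted nitrogen, forms N5-C3 and N4-C2, as drawn in `C[N:5]=[N+:1]=[N-:4].C1CC[C:3](C2CC2)=[CH:2]C1>>C[N:5]1[N:1]=[N:4][C@@H:2]2CCCC[C@:3]12C1CC1`. The other path, named cyclopropyl-bearing carbon at terminal nitrogen, forms N5-C2 and N4-C3, as drawn in `C[N:5]=[N+:1]=[N-:4].C1CC[C:3](C2CC2)=[CH:2]C1>>C[N:5]1[N:1]=[N:4][C@@:3]2(C3CC3)CCCC[C@@H:2]12`. On each path two new bonds form, and the reacting atoms make a ring of five atoms at the transition state. In the drawn products N5-N1 drops to a single bond and so does the bond between C2 and C3, and a double bond is drawn between N1 and N4. The six-membered ring stays intact in both products and shares the atoms C2 and C3 with the new ring. C2 keeps its hydrogen, and C3 ends up with no hydrogen at all.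

From the structures alone, the forecaster reasoned that electrons would flow from the alkene toward the azide. The forecaster reasoned that the azide would act as the acceptor and that N4 would be its most electrophilic site. The cyclopropyl group was thought to act as a donor through its bent bonds. C3 should therefore be the carbon best able to carry partial positive charge, and C2 should be the nucleophilic end. The forecaster argued that the matched approach would join C2 to N4 and C3 to N5. The cyclopropyl ring should reinforce that pairing. The other orientation would have one point in its favour: C3 would sit beside the bare N4 and away from the methyl-bearing N5. The forecaster judged that a methyl group would count for little there. The forecaster expected that the path with the cyclopropyl-bearing carbon at substituted nitrogen would have the lower barrier, and that the margin would be moderate.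

What follows is electronic energy at ωB97M-V/def2-TZVP on geometries from B3LYP-D3(BJ)/def2-SVP in the gas phase, with each barrier counted from the separated molecules, wherever nothing else is named. The blind forecast that the cyclopropyl-bearing carbon at substituted nitrogen path would have the lower barrier holds: the barrier in electronic energy above the separated molecules at ωB97M-V/def2-TZVP//B3LYP-D3(BJ)/def2-SVP in the gas phase on the cyclopropyl-bearing carbon at substituted nitrogen path, 21.1 kcal/mol, is lower than that on the cyclopropyl-bearing carbon at terminal nitrogen path, 22.3 kcal/mol. As for the size of the gap, the blind forecast of 2.0 kcal/mol for the gap by which the cyclopropyl-bearing carbon at substituted nitrogen path would lie below the other, both barriers taken in electronic energy above the separated molecules at ωB97M-V/def2-TZVP//B3LYP-D3(BJ)/def2-SVP in the gas phase, came out 0.8 kcal/mol too large, which counts as a hit. The cyclopropyl-bearing carbon at substituted nitrogen path is favoured over the cyclopropyl-bearing carbon at terminal nitrogen path, of the paths computed: the barrier in electronic energy above the separated molecules at ωB97M-V/def2-TZVP//B3LYP-D3(BJ)/def2-SVP in the gas phase of the cyclopropyl-bearing carbon at terminal nitrogen path lies 1.2 kcal/mol above that of the cyclopropyl-bearing carbon at substituted nitrogen path.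

Attention now moves to the saddle points themselves. By bond order is meant the Wiberg bond order in the IAO basis, by charge the IAO charge, at B3LYP-D3(BJ)/def2-SVP. Each saddle point has two new bonds to inspect. N5-C3 stands at 32% of its change in bond order at the transition state of the cyclopropyl-bearing carbon at substituted nitrogen path, and N4-C2 stands at 39% of its change in bond order. The same two questions apply across the fork, now with C2 on N5 and C3 on N4. N5-C2 stands at 34% of its change in bond order at the transition state of the cyclopropyl-bearing carbon at terminal nitrogen path, and N4-C3 stands at 37% of its change in bond order. On position along the path, the transition state is early in both paths.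

Charges describe these structures too. On the azide side, the two paths are about the same in the charge on N5 and the charge on N4, all at the transition state. The alkene carbons are the next place to look. The path joining C3 to N5 shows 0.06 e on C3 at the transition state of the cyclopropyl-bearing carbon at substituted nitrogen path beside -0.16 e on C2. The path joining C3 to N4 shows 0.01 e on C3 at the transition state of the cyclopropyl-bearing carbon at terminal nitrogen path beside -0.11 e on C2.

The two products can also be set side by side: the reaction energy in electronic energy between the separate, relaxed molecules of the two sides at ωB97M-V/def2-TZVP//B3LYP-D3(BJ)/def2-SVP in the gas phase on the cyclopropyl-bearing carbon at terminal nitrogen path, -34.0 kcal/mol, is lower than that on the cyclopropyl-bearing carbon at substituted nitrogen path, -30.4 kcal/mol. A second pair of barriers remains: the barrier in electronic energy above the separated molecules at B3LYP-D3(BJ)/def2-SVP in the gas phase on the cyclopropyl-bearing carbon at substituted nitrogen path, 14.6 kcal/mol, is lower than that on the cyclopropyl-bearing carbon at terminal nitrogen path, 16.0 kcal/mol.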